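As drawn, `[CH:6]#[N+:9][CH2-:8].C/[CH:7]=[CH:4]/C=O>>C[C@@H:7]1[CH2:8][N:9]=[CH:6][C@H:4]1C=O` places a formyl group on C4 and a methyl group on C7, the two carbons of the alkene, while C6 and C8, the two carbon ends of the other partner, carry hydrogen alone. The step drawn here, read from left to right, is a 1,3-dipolar cycloaddition of a nitrile ylide to an alkene. The ylide `[CH:6]#[N+:9][CH2-:8]` is a chain of three heavy atoms. C6 bears one hydrogen and is triply bonded to N9; N9 bears the formal positive charge and is singly bonded to C8; C8 is a methylene end with the formal negative charge. The alkene `C/[CH:7]=[CH:4]/C=O` is drawn trans about its double bond between C7 and C4. Each of these two carbons bears one hydrogen, and the carbon-oxygen double bond of the formyl group stands one atom away from C4.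

Two bonds form between the partners. C6-C4 forms, joining the carbon with one hydrogen in the ylide to the alkene carbon with the formyl group. C8-C7 forms, joining the methylene end to the alkene carbon with the methyl group. C4-C7 drops to a single bond. The product `C[C@@H:7]1[CH2:8][N:9]=[CH:6][C@H:4]1C=O` has a new five-membered ring, made up of C4, C6, N9, C8 and C7, and it carries no formal charge. In that ring C6 and N9 are joined by a double bond, with one hydrogen on C6 and none on N9. C8 remains a methylene group, while C4 bears the formyl group and one hydrogen and C7 bears the methyl group and one hydrogen, each with its configuration drawn.

Both barriers count from the separated molecules, at B3LYP-D3(BJ)/def2-SVP in the gas phase, with geometries and harmonic frequencies of that level; in this class two molecules meet at the saddle point. Vibrations keep half a quantum each even at absolute zero: the zero-point energy; its change on the way to the saddle point goes into the barrier. The barrier goes from 3.0 kcal/mol in electronic energy to 4.5 kcal/mol with zero-point energy: by +1.5 kcal/mol. 104 reactions of the class are counted: their median correction is +1.4 kcal/mol, and four of five run from +1.0 kcal/mol to +1.6 kcal/mol. A margin of 0.4 kcal/mol around the electronic barrier plus 1.4 kcal/mol took in at least four in five of these reactions: keep it for a further reaction. 3.0 kcal/mol plus 1.4 kcal/mol makes 4.4 kcal/mol; computed: 4.5 kcal/mol; the gap, 0.1 kcal/mol, lies inside the margin.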